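How high is the barrier for `C/[N:4]=[C:6](\c1cccnc1)[O:7][c:5]1ccccc1>>C[N:4]([C:6](c1cccnc1)=[O:7])[c:5]1ccccc1`, and what does its transition state look like?

The forecaster thought that the lone pair on N4 would attack the ring carbon C5 while C5-O7 was giving way. Let us read the drawing with that thought in mind. As drawn, from left to right, this step is a Chapman rearrangement. In the reactant, C5 belongs to a phenyl ring and is bonded to O7. O7 is bonded to C6, which also carries a pyridine ring and is drawn double to N4, and N4 carries a methyl group. On the way to the product, C5-N4 forms and C5-O7 breaks. C6-N4 drops to a single bond and O7-C6 rises to a double bond, so N4 ends up with three carbons on it: the methyl carbon, C5 and C6.

Now follow the reasoning from there. The forecaster pictured the transition state as a tight ring of N4, C6, O7 and C5. It reasoned that such a ring would give poor orbital overlap. It thought the lone pair on N4 would be a modest nucleophile, because it mistakenly took that pair to be conjugated with the atoms around C6; in fact the pair lies in the plane of those atoms, at right angles to the π system. The forecaster expected C5 to be only moderately electrophilic, since the phenyl ring would offer no group to take up negative charge. It argued that the pyridine ring would help only slightly by making O7 a better leaving group. The forecaster concluded that the step would be hard. It reasoned that the tight ring would keep both partial bonds long and comparable in length, with the carbon-oxygen bond slightly the shorter. It concluded that the structure would resemble neither end of the path and would be central.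

Now we can go through the calculation, one item at a time. The path has a single stage, and the saddle point on it has a single imaginary frequency of 604i cm-1. Next comes the height of the climb. Unless something else is named, an energy here is an electronic energy at ωB97X-D/def2-TZVP on geometries from B3LYP-D3(BJ)/def2-SVP in the gas phase, and a barrier is counted from the reactant at its lowest located minimum. The calculation gives a barrier of 40.8 kcal/mol in electronic energy above the reactant at its lowest located minimum at ωB97X-D/def2-TZVP//B3LYP-D3(BJ)/def2-SVP in the gas phase. The blind forecast of 37.0 kcal/mol for the barrier in electronic energy above the reactant at its lowest located minimum at ωB97X-D/def2-TZVP//B3LYP-D3(BJ)/def2-SVP in the gas phase came out 3.8 kcal/mol too low. For the step as a whole, the computed figure is a reaction energy of -21.4 kcal/mol in electronic energy between the separate, relaxed molecules of the two sides at ωB97X-D/def2-TZVP//B3LYP-D3(BJ)/def2-SVP in the gas phase.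

Let us turn to the geometry, beginning with the new bond. The product has C5-N4 measuring 1.43 Å at the product end of the path, and the saddle point has C5-N4 measuring 1.83 Å at the transition state. On this distance, the forecast of 2.02 Å for C5-N4 came out 0.19 Å too long. The bond to oxygen is the other partner. The optimised reactant has C5-O7 measuring 1.38 Å at the reactant end of the path, and the saddle point has C5-O7 measuring 1.70 Å at the transition state. The forecast of 1.95 Å for C5-O7 came out 0.25 Å too long.

To look inside the saddle point, we need two more tools: the bond orders are of Wiberg's kind, in the IAO basis and the charges are IAO charges, at B3LYP-D3(BJ)/def2-SVP. Take the charges atom by atom. At the ring carbon, the path has a charge of 0.20 e on C5 at the reactant end of the path and then a charge of 0.24 e on C5 at the transition state. At the nitrogen, it has a charge of -0.32 e on N4 at the reactant end of the path and then a charge of -0.22 e on N4 at the transition state. At the oxygen, it has a charge of -0.33 e on O7 at the reactant end of the path and then a charge of -0.40 e on O7 at the transition state.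

Now the bonds themselves. The two bonds to the ring carbon carry a C5-N4 bond order of 0.51 and a C5-O7 bond order of 0.57. The pair around C6 carries an O7-C6 bond order of 1.25 and a C6-N4 bond order of 1.54. How far have the two main bonds come? C5-N4 has made 50% of its change in bond order, and C5-O7 has made 41% of its change in bond order. On average the two forming and breaking bonds stand at 46% of their change in bond order. The motion across the saddle point tells the same kind of thing in another way: of the stretching of the two forming and breaking bonds in the imaginary mode, C5-N4 makes up 46%, and of the stretching of the two forming and breaking bonds in the imaginary mode, C5-O7 makes up 54%. The structure has a synchronicity of 0.90 at the transition state. The blind forecast that the transition state would be central holds: the saddle point is central.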